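Which bonds have to be made and broken in `C(=C\C=C(/C)[C@H]([CH:8]C)O)/[C@@H]1[C@H](/C(=C/C)C)C(C)=C[C@@H]2CC(=CC[C@H]21)C.[CH:9](=[CH2:7])C(=O)OC>>[C@@H:8](C)([C@@H](/C(=C/C=C/[C@@H]1[C@H](/C(=C/C)C)C(=C[C@@H]2CC(C)=CC[C@@H]12)C)C)O)[CH2:7][CH:9]C(=O)OC`? C8-C7 forms, and as drawn no bond breaks. C7-C9, the double bond of the methyl acrylate, becomes a single bond. The change drawn is an attack of a carbon radical on an alkene with an acceptor group.

What sits on the reacting atoms? C8 is the radical carbon of the substrate. It carries a methyl group and one hydrogen, and its neighbour bears the hydroxyl group. C7 is the methylene end of the alkene, and C9 carries the ester group. In the product the radical carbon is C9, beside that ester group, and C7 is a methylene link between C8 and C9.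

Two things have to be known about the transition state: how far apart do C8 and C7 stand, and how long is C7-C9 there? The computed saddle point has C8-C7 of length 2.33 Å at the saddle and a C7-C9 distance of 1.35 Å at the saddle. A length at the saddle point needs its neighbours for comparison. The alkene of the methyl acrylate has C7-C9 measuring 1.32 Å at the path's reactant end. The other side of the step has a C8-C7 separation of 1.54 Å at the end of the path and a C7-C9 distance of 1.48 Å at the path's end.

How high is the barrier, then? For the energies, gas-phase electronic energy is meant, counted from the partners' complex. Both geometries and energies rest on OrbMol v2, a neural network potential. The calculation assigns this step a barrier of 6.1 kcal/mol. And where does the step come out? It comes with a -25.5 kcal/mol reaction energy, from start to end of the path. A single conformer and arrangement of the partners was followed, and a lower one is not ruled out. The potential was fitted to ωB97M-V with def2-TZVPD.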